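`CC[C:4](C(=O)OC)=[N+:3]=[N-:9].CO[C:8]#[CH:2]>>CC[C@:4]1(C(=O)OC)[N:3]=[N:9][CH:2]=[C:8]1OC`

`CC[C:4](C(=O)OC)=[N+:3]=[N-:9].C[C:8]#[CH:2]>>CC[C@@:4]1(C(=O)OC)[N:3]=[N:9][CH:2]=[C:8]1C`

The two reactions shown share their class: either one, taken from left to right as drawn, is a 1,3-dipolar cycloaddition of a diazo compound to an alkyne.

The single change between the two reactions is the group on C8: a methoxy group in the methoxy member, a methyl group in the methyl member. The left-hand side of each reaction holds two separate molecules. One is the diazo compound, in which C4 carries an ethyl group and an ester group and is joined to N3, with N9 at the end of the chain; N3 bears a positive and N9 a negative formal charge. The other is the alkyne, with C8 and C2 at its triple bond and a hydrogen on C2. The right-hand side of each reaction is one molecule without formal charges, with a five-membered ring of C4, N3, N9, C2 and C8. Two bonds are new there, in both members: C4-C8 forms, and N9-C2 forms. C4-N3 drops to a single bond, and C8-C2, a triple bond on the left-hand side, is a double bond on the right-hand side. The changed group sits directly on C8 on both sides, on an alkyne carbon at the left and on a ring carbon at the right, an atom whose bonds change.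

Neither the kind of energy nor the medium changes: each number is an electronic reaction energy in the gas phase; a difference of 1.0 kcal/mol or less is too close to call; above that, the lower reaction energy is the more negative or less positive one; a reaction energy is, for both members, the difference between the separate, relaxed molecules of the two sides, left-hand side subtracted from right-hand side; the structures of reactants and products were optimised once, at B3LYP-D3(BJ)/def2-SVP, and both levels use them.

The methoxy member has a reaction energy of -56.1 kcal/mol at B3LYP-D3(BJ)/def2-SVP, the methyl member one of -45.4 kcal/mol; the difference comes to 10.7 kcal/mol, and the lower value belongs to the methoxy member.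

The methoxy member's reaction energy at ωB97M-V/def2-TZVP amounts to -59.1 kcal/mol, the methyl member's to -48.5 kcal/mol; the two differ by 10.6 kcal/mol, with the methoxy member the lower.

The methyl member's reaction energy less the methoxy member's equals the energy of an exchange on paper, in which the methyl member's reaction runs forwards and the methoxy member's backwards.

The shifts from B3LYP-D3(BJ)/def2-SVP to ωB97M-V/def2-TZVP are -3.0 kcal/mol (the methoxy member) and -3.1 kcal/mol (the methyl member): the difference goes from +10.7 kcal/mol to +10.6 kcal/mol, a change of 0.1 kcal/mol.

For this class the count runs over 329 pairs, which draw on 315 reactions: this change of level shifts a reaction energy by 2.5 kcal/mol and the difference within a pair by 0.5 kcal/mol, median sizes; in eight pairs out of ten the difference changes by at most 1.6 kcal/mol; a lower member is named at B3LYP-D3(BJ)/def2-SVP in 261 pairs; at ωB97M-V/def2-TZVP that member stays lower in 236, gives way in 6, and the call is too close in 19; this pair was itself counted.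

For a pair of the class that was not counted, the difference at B3LYP-D3(BJ)/def2-SVP is kept as the estimate at ωB97M-V/def2-TZVP, with 1.6 kcal/mol either way covering eight cases out of ten; the lower member stays the lower in 236 of 261 pairs that can be ranked; for a single reaction energy the median shift is 2.5 kcal/mol, two times the difference's 0.5 kcal/mol or more; the 1.6 kcal/mol reflects how the differences scatter, not how accurate either level is.

In this pair the difference changes by 0.1 kcal/mol, within the rule's 1.6 kcal/mol; and the methoxy member keeps the lower reaction energy from B3LYP-D3(BJ)/def2-SVP to ωB97M-V/def2-TZVP.

How often such an estimate holds was counted on some computed cases of the class; for further cases it may hold less often.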